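On seeing `[H]/[N:5]=[C:6](/NN)[CH:7](N)[CH:4](C)[NH2:2]>>NN/[C:6]([NH2:5])=[CH:7]/N.[H]/[N:2]=[CH:4]/C`, the forecaster thought of a concerted six-center fragmentation of the retro-ene type. Let us read the board atom by atom before we go further. N5 is doubly bonded to C6, and C6 carries the hydrazino group. C7 carries an amino group and is joined to C4. C4 carries a methyl group and the nitrogen N2, and H2 sits on N2. Going round from H2 through N2, C4, C7, C6 and N5 and back to H2, we draw a ring of six atoms. N5-H2 forms, while N2-H2 and C7-C4 break. C4-N2 rises to a double bond, C7-C6 rises to a double bond, and C6-N5 drops to a single bond. Two fragments leave the board: `N/C=C(\N)NN` and `[H]/N=C/C`.

Now the forecaster's reasoning, taken slowly. The forecaster reasoned that one cyclic motion must break a carbon-carbon single bond and a nitrogen-hydrogen bond, and that such a motion should be costly. The amino group on C7 was thought to help the developing double bond. The hydrazino group on C6 was expected to make N5 more basic and so ease the hydrogen transfer. The forecaster concluded that these two groups would lower the barrier somewhat. At the transition state, C7-C4 should be stretched beyond a single bond and still short of broken. N2-H2 should be stretched as well, with H2 lying between N2 and N5. The forecaster pictured a transition state sitting centrally along the path.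

Let us go to the calculation and begin with the hydrogen in transit. On the nitrogen that carries it at the start, the calculation has an N2-H2 distance of 1.02 Å at the reactant end of the path and then an N2-H2 distance of 1.38 Å at the transition state. The forecast of 1.25 Å for N2-H2 was 0.13 Å too short. On the receiving side, the optimised structures show an N5-H2 distance of 1.25 Å and an N5-H2 distance of 1.02 Å at the product end of the path. N2-H2 at the transition state, 1.38 Å, is longer than N5-H2, 1.25 Å.

Next on the board is the bond in the middle of the chain. Here we write down a C7-C4 distance of 1.56 Å at the reactant end of the path and then a C7-C4 distance of 2.19 Å at the transition state. The forecast of 2.10 Å for C7-C4 was 0.09 Å too short, which counts as a hit.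

How far has each bond come? By bond order is meant the Wiberg bond order in the IAO basis, by charge the IAO charge, at B3LYP-D3(BJ)/def2-SVP. For the hydrogen in the ring, the saddle point has an N2-H2 bond order of 0.40 at the transition state beside an N5-H2 bond order of 0.50. Along the path N2-H2 and N5-H2 change together, and N2-H2 and N5-H2 are about equally far along at the transition state. The bond order of N2-H2 at the transition state, 0.40, and that of C7-C4, 0.38, are about the same. Around the ring, the three bonds that change their order carry a C4-N2 bond order of 1.48 at the transition state, a C7-C6 bond order of 1.33 and a C6-N5 bond order of 1.26.

What do the atoms carry along the way? For the carbon bearing the amino group we have C7 with a charge of -0.05 e at the reactant end of the path and C7 with a charge of -0.14 e at the transition state. On the other nitrogen we read N2 with a charge of -0.55 e at the reactant end of the path and N2 with a charge of -0.51 e at the transition state.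

Let us put the progress of the bonds in one column. N2-H2 has made 60% of its change in bond order, and C7-C4 has made 60% of its change in bond order. N5-H2 has made 58% of its change in bond order. On average the three forming and breaking bonds stand at 59% of their change in bond order. The path has a single stage. Turning to the place of the saddle point along the path, the blind forecast that the transition state would be central holds: the transition state is central.

What remains on the board is the energy. What follows is electronic energy at ωB97M-V/def2-TZVP on geometries from B3LYP-D3(BJ)/def2-SVP in the gas phase wherever nothing else is named, with each barrier counted from the minimum at the reactant end of the path. For the whole step we write down a reaction energy in electronic energy between the minima at the two ends of the path at ωB97M-V/def2-TZVP//B3LYP-D3(BJ)/def2-SVP in the gas phase that comes to 25.2 kcal/mol. The climb to the saddle point is the last item. On the geometries optimised at B3LYP-D3(BJ)/def2-SVP, the saddle point's and those of the minima on both sides, the barrier in electronic energy above the minimum at the reactant end of the path in the gas phase comes to 44.9 kcal/mol at B3LYP-D3(BJ)/def2-SVP, 51.5 kcal/mol at M06-2X/def2-TZVP and 53.0 kcal/mol at ωB97M-V/def2-TZVP. The blind forecast of 38.0 kcal/mol for the barrier in electronic energy above the minimum at the reactant end of the path at ωB97M-V/def2-TZVP//B3LYP-D3(BJ)/def2-SVP in the gas phase was 15.0 kcal/mol too low.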